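`O=[N+]([O-])/[CH:6]=[CH:8]/[CH:5]=[CH2:4].Fc1ccc(C[CH:2]=[O:3])cc1`

One position changes across this group: C6, an end carbon of the diene. The groups tried there are nitro, hydrogen, trifluoromethyl, methyl, chloro and bromo. The partner in all six members is the same aldehyde, `[O:3]=[CH:2]Cc1ccc(F)cc1`, whose carbonyl carbon C2 is joined through one methylene carbon to a benzene ring carrying fluorine. Two things stay open at this stage: how high the climb is for each member, and which other quantity changes along with it.

What do the six members share? Take the nitro member as drawn, with its labels: `O=[N+]([O-])/[CH:6]=[CH:8]/[CH:5]=[CH2:4].Fc1ccc(C[CH:2]=[O:3])cc1>>O=[N+]([O-])[C@@H:6]1[CH:8]=[CH:5][CH2:4][C@H:2](Cc2ccc(F)cc2)[O:3]1`. The diene chain runs C4, C5, C8, C6, and C2 and O3 are the carbonyl pair. Two bonds form: C4-C2 and C6-O3. C2-O3 drops to a single bond. C4-C5 drops to a single bond, C8-C6 drops to a single bond, and C5-C8 rises to a double bond. At the transition state the reacting atoms form a ring of six atoms. The ring of the product is built from C2, C4, C5, C8, C6 and O3. All six members carry these same labels and make these same changes.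

Where does the varied group sit relative to these bonds? It stands directly on C6, the carbon that takes up O3. The new carbon-carbon bond starts from C4 at the other end of the diene, three bonds along the chain from C6, and C4 bears hydrogens alone in every member. The group therefore sits on an atom of one new bond and away from the atoms of the other.

How do the members group as drawn? The diene `[CH2:4]=[CH:5][CH:8]=[CH2:6]` has hydrogens alone on C6 and stands apart from the rest. In `[CH2:4]=[CH:5]/[CH:8]=[CH:6]/C` and `[CH2:4]=[CH:5]/[CH:8]=[CH:6]/C(F)(F)F` a carbon atom of the group is attached to C6. In `[CH2:4]=[CH:5]/[CH:8]=[CH:6]/Cl` and `[CH2:4]=[CH:5]/[CH:8]=[CH:6]/Br` a halogen atom is attached directly. In `[CH2:4]=[CH:5]/[CH:8]=[CH:6]/[N+](=O)[O-]` the attached atom is nitrogen, with a formal positive charge, and one of its oxygens has a formal negative charge. In the products of these five members C6 bears O3, the group and one hydrogen, and in the product of the hydrogen member it is a methylene carbon next to O3.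

How high is the climb for these six? The setting, unless another is named: electronic energy, ωB97M-V/def2-TZVP//B3LYP-D3(BJ)/def2-SVP, the gas phase, with a barrier measured from the separated molecules. The lowest barrier in electronic energy above the separated molecules at ωB97M-V/def2-TZVP//B3LYP-D3(BJ)/def2-SVP in the gas phase in the series is 20.6 kcal/mol, for the methyl member. The two halogen members form one pair: the barrier in electronic energy above the separated molecules at ωB97M-V/def2-TZVP//B3LYP-D3(BJ)/def2-SVP in the gas phase for the chloro member, 22.5 kcal/mol, and that for the bromo member, 22.8 kcal/mol, are about the same. The hydrogen and trifluoromethyl members form another: the barrier in electronic energy above the separated molecules at ωB97M-V/def2-TZVP//B3LYP-D3(BJ)/def2-SVP in the gas phase for the hydrogen member, 24.4 kcal/mol, and that for the trifluoromethyl member, 25.2 kcal/mol, are about the same. For the nitro group on C6 the calculation gives a barrier for the nitro member of 25.6 kcal/mol in electronic energy above the separated molecules at ωB97M-V/def2-TZVP//B3LYP-D3(BJ)/def2-SVP in the gas phase. The six members show a range of 5.0 kcal/mol between the lowest and the highest value of the barrier in electronic energy above the separated molecules at ωB97M-V/def2-TZVP//B3LYP-D3(BJ)/def2-SVP in the gas phase in the series.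

Which other quantity changes along with these barriers? One candidate is the distance across the forming carbon-carbon bond. The optimised structures have C4-C2 at 2.02 Å at the transition state of the hydrogen member, C4-C2 at 2.01 Å at the transition state of the trifluoromethyl member and C4-C2 at 1.98 Å at the transition state of the methyl member. The remaining three have C4-C2 at 1.97 Å at the transition state of the nitro member, C4-C2 at 1.93 Å at the transition state of the chloro member and C4-C2 at 1.93 Å at the transition state of the bromo member. Does this distance go along with the barrier? Among the six members, in seven of the ten pairs that differ in both, the lower barrier in electronic energy above the separated molecules at ωB97M-V/def2-TZVP//B3LYP-D3(BJ)/def2-SVP in the gas phase goes with the shorter C4-C2 distance at the transition state, in the other three with the longer: the two do not go one way together; in two further pairs the barrier differs though that distance does not.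

The next quantity is the energy of the whole reaction. Across the series the barrier in electronic energy above the separated molecules at ωB97M-V/def2-TZVP//B3LYP-D3(BJ)/def2-SVP in the gas phase shows no usable straight-line relation with the reaction energy in electronic energy between the separate, relaxed molecules of the two sides at ωB97M-V/def2-TZVP//B3LYP-D3(BJ)/def2-SVP in the gas phase.

Where on the path does each transition state lie? The transition state of the chloro member is early, and the transition state of the bromo member is early. The transition state of the hydrogen member is central, and the transition state of the trifluoromethyl member is central. The transition state of the methyl member is central, and the transition state of the nitro member is central.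

Which of the two new bonds has come further at the transition state? Bond orders are Wiberg bond orders in the IAO basis, at B3LYP-D3(BJ)/def2-SVP. At the transition state of the methyl member, C4-C2 is further along than C6-O3, and at the transition state of the nitro member, C4-C2 is further along than C6-O3. In the halogen pair, C4-C2 is further along than C6-O3 at the transition state of the chloro member, and at the transition state of the bromo member, C4-C2 is further along than C6-O3.

How far has the bond at the varied carbon come in each member? C6-O3 has covered 35% of the way to its product bond order at the transition state of the hydrogen member, and C6-O3 has covered 35% of the way to its product bond order at the transition state of the trifluoromethyl member. C6-O3 has covered 31% of the way to its product bond order at the transition state of the methyl member, and C6-O3 has covered 32% of the way to its product bond order at the transition state of the nitro member. C6-O3 has covered 26% of the way to its product bond order at the transition state of the chloro member, and C6-O3 has covered 25% of the way to its product bond order at the transition state of the bromo member. Does this share of C6-O3 go along with the barrier? Among the six members, in six of the seven pairs that differ in both, the lower barrier in electronic energy above the separated molecules at ωB97M-V/def2-TZVP//B3LYP-D3(BJ)/def2-SVP in the gas phase goes with the smaller share of its change in bond order that C6-O3 has made at the transition state, in the other one with the larger; in five further pairs the barrier differs though that share does not.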